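Which bonds are made and which are lost when the two molecules of `N#CC[C:8]#[N+:6][S-:1].CC[C:3](C1CC1)=[O:2]>>CC[C@@:3]1(C2CC2)[S:1][N:6]=[C:8](CC#N)[O:2]1` join? The step drawn here, read from left to right, is a 1,3-dipolar cycloaddition of a nitrile sulfide to a carbonyl group. Two new bonds have to be made, C8-O2 and S1-C3, and no bond has to break outright: C8-N6 goes from a triple bond to a double bond, and O2-C3 drops to a single bond. One molecule, `N#CC[C:8]#[N+:6][S-:1]`, is the nitrile sulfide, with the chain C8, N6, S1 at its reacting end, a formal positive charge on N6 and a formal negative charge on S1; C8 carries a methylene group that bears a cyano group. The other, `CC[C:3](=[O:2])C1CC1`, is a ketone with O2 as its carbonyl oxygen, and its carbonyl carbon C3 carries an ethyl group and a cyclopropyl group. The product, `CC[C@:3]1(C2CC2)[O:2][C:8](CC#N)=[N:6][S:1]1`, holds a ring of five atoms, running C3, S1, N6, C8, O2, and no formal charge remains. C3 is a stereocentre there, drawn as one enantiomer. Every barrier here is an electronic energy at B3LYP-D3(BJ)/def2-SVP; the zero of every barrier is the separated molecules; every structure stays as optimised in the gas phase; a solvent model changes the energy alone. In the gas phase this step's barrier is 2.0 kcal/mol; in a conductor-like polarizable continuum model of toluene it is 4.5 kcal/mol; the shift with the change of medium is +2.5 kcal/mol. With 52 steps of this class counted, the median shift of the barrier is +1.9 kcal/mol; eight of ten lie between +1.2 kcal/mol and +2.7 kcal/mol; this step belongs to those counted and lies within that span. Should a further step of the class come up, its barrier in the gas phase plus 1.9 kcal/mol stands for the one in the conductor-like model of toluene, in most cases within 0.8 kcal/mol, the farthest that the span runs from its median; no error of a continuum model is in that margin, only the spread of the shift. With this step's own numbers the rule reads 2.0 kcal/mol plus 1.9 kcal/mol, or 3.9 kcal/mol; the barrier computed in the conductor-like model of toluene is 4.5 kcal/mol, a distance of 0.6 kcal/mol, inside the margin; with nothing added the gap would be 2.5 kcal/mol.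

How often such an estimate holds was counted on some computed cases of the class; for further cases it may hold less often.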